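A: We begin at the reactant end of the path, with the open chain `CC(C)[C:6](/[CH:5]=[CH:4]/COC[CH:1]=[CH2:8])=[CH2:7]`. C6 carries an isopropyl group and is double-bonded to the methylene end C7. C6 is also joined to C5, and C5 is double-bonded to C4.

B: And the far end of the chain?

A: C4 bears a methylene group, which is joined to the oxygen. The oxygen's other neighbour is a second methylene group, joined to C1. C1 is double-bonded to the terminal C8.

B: Where does the step lead, as drawn?

A: The step reads `CC(C)[C:6](/[CH:5]=[CH:4]/COC[CH:1]=[CH2:8])=[CH2:7]>>CC(C)[C:6]1=[CH:5][C@@H:4]2COC[C@@H:1]2[CH2:8][CH2:7]1`. As drawn, from left to right, this step is an intramolecular Diels-Alder reaction. Bond orders are Wiberg bond orders in the IAO basis.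

B: Which bonds must change to get there?

A: Two bonds form, C4-C1 and C7-C8. C5-C6 rises to a double bond. C4-C5, C6-C7 and C1-C8 each drop to a single bond.

B: And the rings in the molecule at the other side of the arrow, `CC(C)C1=C[C@@H]2COC[C@@H]2CC1`?

A: It has a six-membered ring of carbon atoms fused to a five-membered ring that holds the oxygen. The isopropyl group stands on the six-membered ring.

B: Which energies shall we talk in?

A: What follows is electronic energy at B3LYP-D3(BJ)/def2-SVP in the gas phase, with each barrier counted from the minimum at the reactant end of the path, wherever nothing else is named.

B: Where do C4 and C1, and C7 and C8, stand near the start of the stretch in which the bonds change?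

A: Once 2% of the stretch of the path in which the bonds change lies behind, the electronic energy at B3LYP-D3(BJ)/def2-SVP in the gas phase has come to 7.9 kcal/mol above the minimum at the reactant end of the path; C4-C1 measures 2.67 Å (bond order 0.05), C7-C8 measures 2.71 Å (0.07).

B: How high is the barrier to closing C4-C1 and C7-C8?

A: The climb comes out as a 17.7 kcal/mol barrier at B3LYP-D3(BJ)/def2-SVP in the gas phase, in electronic energy, above the minimum at the reactant end of the path. Beside it stands a 23.1 kcal/mol barrier at ωB97M-V/def2-TZVP//B3LYP-D3(BJ)/def2-SVP in the gas phase, in electronic energy, above the minimum at the reactant end of the path.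

B: Where does the transition state lie for C4-C1 and C7-C8?

A: The transition state lies at 44% of the stretch of the path in which the bonds change.

B: And by bond order, how far have C4-C1 and C7-C8 come there?

A: At the transition state the two forming bonds stand, on average, at 35% of their change in bond order; under 40% counts as early and over 60% as late, so it is early; the per cent of the stretch measures something else, the place on the way. Along the path the bonds change in one stage. At the saddle point the ring fusion at C4-C1 is cis.

B: What do C4-C1 and C7-C8 look like further along?

A: Once 77% of the stretch of the path in which the bonds change lies behind, the electronic energy at B3LYP-D3(BJ)/def2-SVP in the gas phase has come to 3.1 kcal/mol below the minimum at the reactant end of the path; C4-C1 measures 1.95 Å (bond order 0.76), C7-C8 measures 1.82 Å (0.87). At 77% of that stretch the path is not yet at its end: the energy there lies 38.1 kcal/mol above the minimum at the product end of the path. The calculation gives a reaction energy of -41.2 kcal/mol at B3LYP-D3(BJ)/def2-SVP in the gas phase, in electronic energy, between the minima at the two ends of the path.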